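`CC(C)(F)[C:2]#[CH:6].C[BH:7]C>>CC(C)(F)[C:2](=[CH2:6])[B:7](C)C`

`COC(C)(C)[C:2]#[CH:6].C[BH:7]C>>COC(C)(C)[C:2](=[CH2:6])[B:7](C)C`

The pair shown is made of two reactions of a single class: from left to right as drawn, a hydroboration of an alkyne by a free monomeric borane, boron and hydrogen adding to one side over four centres each time.

The single change between the two reactions is one group: the fluorine atom of the fluoro member is a methoxy group in the methoxy member. On the left-hand side of each member stand two molecules. One is a terminal alkyne, with a hydrogen atom on C6 and, on C2, a carbon that bears two methyl groups and the changed group. The other is dimethylborane, with two methyl groups and H7 on B7. On the right-hand side of each member stands one molecule, an alkene with B7 on C2 and the former H7 on C6, so that C6 is a methylene end. The right-hand side has two bonds that the left-hand side has not, C2-B7 and C6-H7; B7-H7 is gone. C2-C6 is drawn as a triple bond on the left-hand side and as a double bond on the right-hand side. The changed group stands in the same place on both sides, on the carbon bonded to C2. That carbon is next to an atom whose bonds change, so one carbon atom separates the group from C2.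

Reactants and products keep the structures optimised at B3LYP-D3(BJ)/def2-SVP, at whichever level their energy is computed; lower means further towards the negative; at 1.0 kcal/mol or less apart, two reaction energies are too close to call; right-hand side less left-hand side, taken between the separate, relaxed molecules of the two sides: that is either member's reaction energy; neither the kind of energy nor the medium changes: each number is an electronic reaction energy in the gas phase.

For the reaction energy at M06-2X/def2-TZVP the calculation returns -49.3 kcal/mol for the fluoro member and -47.2 kcal/mol for the methoxy member: the fluoro member is lower in reaction energy by 2.1 kcal/mol.

At ωB97M-V/def2-TZVP, -50.8 kcal/mol is computed as the reaction energy of the fluoro member, -48.6 kcal/mol as that of the methoxy member; the fluoro member's reaction energy is the lower of the two, by 2.2 kcal/mol.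

On paper, the methoxy member's reaction forwards and the fluoro member's backwards add up to an exchange, whose energy is the methoxy member's reaction energy less the fluoro member's.

On going from M06-2X/def2-TZVP to ωB97M-V/def2-TZVP the reaction energy of the fluoro member shifts by -1.5 kcal/mol, the one of the methoxy member by -1.4 kcal/mol; the difference between the two changes by 0.1 kcal/mol, from +2.1 kcal/mol to +2.2 kcal/mol.

For this class the count runs over 75 pairs, which draw on 50 reactions: a reaction energy shifts by 1.8 kcal/mol in the median, a difference by 0.2 kcal/mol (sizes only); eight in ten differences change by 0.4 kcal/mol at most; a lower member can be named at M06-2X/def2-TZVP in 49 pairs: at ωB97M-V/def2-TZVP the same member is lower in 49, the other in none, and the call is too close in none; that count includes this pair.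

For a pair of the class that was not counted, carry the difference at M06-2X/def2-TZVP over unchanged; eight times out of ten the difference at ωB97M-V/def2-TZVP lies within 0.4 kcal/mol of that; in 49 of the 49 ranked pairs the lower member stays the same; for a single reaction energy the median shift is 1.8 kcal/mol, two times the difference's 0.2 kcal/mol or more; the counts compare one setting with the other and give no verdict on either level.

Carried over unchanged, this pair's difference would be off by 0.1 kcal/mol, within the 0.4 kcal/mol allowed; and the fluoro member keeps the lower reaction energy from M06-2X/def2-TZVP to ωB97M-V/def2-TZVP.

How often such an estimate holds was counted on some computed cases of the class; for further cases it may hold less often.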